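Start with what hangs on the reacting atoms in `C/[C:6](=[CH:2]/[C:3](c1ccc(C#N)cc1)=[O:1])[O:4][CH:7]=O>>C[C:6](/[CH:2]=[C:3](/c1ccc(C#N)cc1)[O:1][CH:7]=O)=[O:4]`: C6 carries a methyl group and O4, C3 carries a benzene ring with a cyano group para to the point of attachment, and C2, between them, carries one hydrogen. As drawn, from left to right, this step is a 1,5-shift of an acyl group between the two oxygens of an enol ester of a 1,3-dicarbonyl compound.

The reactant is built on a three-carbon chain of C3, C2 and C6. At one end, C3 is a ketone carbon with O1 as its carbonyl oxygen. At the other end, C6 is an enol carbon, joined to C2 by the double bond of the chain and to O4 by a single bond. O4 is the ester oxygen, and it links C6 to C7. C7 is a formyl carbon with one hydrogen and a doubly bonded oxygen that bears no label. Read as a line, the atoms run O1, C3, C2, C6, O4, with C7 attached at the O4 end.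

One bond forms and one breaks: O1-C7 is the new bond, and O4-C7 is lost. Along the line, O1-C3 drops to a single bond, C3-C2 rises to a double bond, C2-C6 drops to a single bond and C6-O4 rises to a double bond. The bonds to the methyl group, the benzene ring and the cyano group stay as drawn, as do the hydrogen and the doubly bonded oxygen on C7.

The product `C[C:6](=[O:4])/[CH:2]=[C:3](\[O:1][CH:7]=O)c1ccc(C#N)cc1` has the formyl group on O1, which makes C3 the enol carbon, and its ketone is at C6, beside the methyl group. The two ends of the chain carry different groups, and the two drawn esters are different compounds.

Barriers from the reactant at its lowest located minimum, in electronic energy, in the gas phase, on geometries optimised at B3LYP-D3(BJ)/def2-SVP. +1.3 kcal/mol: by so much this step's barrier moves from B3LYP-D3(BJ)/def2-SVP, 10.6 kcal/mol, to ωB97M-V/def2-TZVP, 11.9 kcal/mol. In its class, 160 steps computed alike, the same change comes to +1.8 kcal/mol in the median and to between +1.0 kcal/mol and +2.9 kcal/mol in eight of ten: this step lies inside that span. For a next step of this class computed alike: add the class's median to the barrier at B3LYP-D3(BJ)/def2-SVP and allow for 1.1 kcal/mol: so near the sum came to the barrier at ωB97M-V/def2-TZVP in eight of ten or more of these steps. For this step too the sum came within the allowance: 12.4 kcal/mol, 0.5 kcal/mol from its barrier at ωB97M-V/def2-TZVP.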